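The bonds that have to be made and broken can be read off `C=C[C:2]#[N+:9][O-:5].C[C:8](C(F)(F)F)=[O:4]>>C=C[C:2]1=[N:9][O:5][C@:8](C)(C(F)(F)F)[O:4]1`: C2-O4 and O5-C8 have to be made, and no bond is lost outright.

The step drawn here, read from left to right, is a 1,3-dipolar cycloaddition of a nitrile oxide to a carbonyl group.

The left-hand molecule is a small nitrile oxide. A vinyl group is attached to C2, and that vinyl double bond lies outside the reacting atoms and stays as drawn. C2 is joined to N9 by a triple bond, and N9 carries a single bond to O5. As drawn, N9 has the formal positive charge and O5 the formal negative one. C2 bears no hydrogen: its two neighbours are the vinyl carbon and N9.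

The right-hand molecule is a ketone, neutral as drawn. Its carbonyl carbon C8 carries a methyl group and a trifluoromethyl group, and its double bond goes to O4. Both of these groups stay in place through the step.

The two molecules join end to end. The oxygen O5 of the nitrile oxide bonds to the carbonyl carbon C8, and the carbonyl oxygen O4 bonds to C2. O4-C8 drops to a single bond. C2-N9 is drawn as a triple bond on the left and as a double bond on the right.

The product is a neutral five-membered ring of C2, N9, O5, C8 and O4, with two ring oxygens. In it C2 bears the vinyl group, and C8 bears the methyl group, the trifluoromethyl group and both ring oxygens. C8 is a stereocentre.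

On geometries from B3LYP-D3(BJ)/def2-SVP throughout: electronic energies in the gas phase, with barriers from the separated molecules. 11.0 kcal/mol at B3LYP/def2-SVP, 5.2 kcal/mol at B3LYP-D3(BJ)/def2-SVP: this step's barrier moves by -5.8 kcal/mol between the two. In its class, 47 steps computed alike, the same change comes to -5.5 kcal/mol in the median and to between -6.6 kcal/mol and -4.8 kcal/mol in eight of ten: this step lies inside that span. In eight of ten or more of these steps the class's median, added to the barrier at B3LYP/def2-SVP, gave the barrier at B3LYP-D3(BJ)/def2-SVP to within 1.1 kcal/mol: on a next step of the class computed alike allow for that much. For this step too the sum came within the allowance: 5.5 kcal/mol, 0.3 kcal/mol from its barrier at B3LYP-D3(BJ)/def2-SVP; taken as it is, the barrier at B3LYP/def2-SVP misses that at B3LYP-D3(BJ)/def2-SVP by 5.8 kcal/mol; this step is itself among the 47 steps counted.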